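`FC(F)C[C:8](CC(F)F)=[O+:4][O-:5].C[OH:6]>>C[O:6][C:8](CC(F)F)(CC(F)F)[O:4][OH:5]`

`C[C:8](C)=[O+:4][O-:5].C[OH:6]>>C[C:8](C)([O:4][OH:5])[O:6]C`

Taken from left to right as drawn, the one reaction is an addition of the O-H bond of a single water or alcohol molecule across a carbonyl oxide, computed in the gas phase and so is the other.

The single change between the two structures lies in the two carbon arms on C8: each arm carries a difluoromethyl group in the difluoromethyl member, and a hydrogen at that position in the hydrogen member, whose arms are methyl groups. On the left-hand side of each reaction stand two separate molecules. One is the carbonyl oxide, with C8 doubly bonded to a positively charged O4, and O4 bonded to a negatively charged terminal O5. The other is methanol, whose O6 carries H6. On the right-hand side stands one neutral molecule, in which C8 bears both O6 and O4, and O5 carries the former H6. Two bonds are new, C8-O6 and O5-H6. O6-H6 is lost, C8-O4 drops to a single bond, and the formal charges on O4 and O5 are gone. In the difluoromethyl member, each difluoromethyl group stands on a methylene carbon bonded to C8. The changed group therefore lies further off on both sides of the reaction: one carbon separates it from C8, the nearest atom whose bonds change.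

A reaction energy is, for both members, the difference between the separate, relaxed molecules of the two sides, left-hand side subtracted from right-hand side; a difference of 1.0 kcal/mol or less is too close to call; above that, the lower reaction energy is the more negative or less positive one; what is compared throughout is the electronic reaction energy at B3LYP-D3(BJ)/def2-SVP; in the solvent model no structure is relaxed again: reactants and products stand as optimised in the gas phase.

In the gas phase the difluoromethyl member shows a reaction energy of -46.4 kcal/mol, the hydrogen member one of -43.7 kcal/mol; the difference comes to 2.7 kcal/mol, and the lower value belongs to the difluoromethyl member.

The reaction energies in a conductor-like polarizable continuum model of acetonitrile are -39.3 kcal/mol (the difluoromethyl member) and -36.3 kcal/mol (the hydrogen member); the difference comes to 3.0 kcal/mol, and the lower value belongs to the difluoromethyl member.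

The difference, the hydrogen member's reaction energy less the difluoromethyl member's, is what a formal exchange would cost or give: the hydrogen member's reaction forwards together with the difluoromethyl member's backwards.

The step from the gas phase to the conductor-like model of acetonitrile changes the reaction energy of the difluoromethyl member by +7.1 kcal/mol and that of the hydrogen member by +7.4 kcal/mol; with its sign, the difference is +2.7 kcal/mol before and +3.0 kcal/mol after the change, 0.3 kcal/mol apart.

For 132 pairs from 95 reactions of the class, the median shift of a reaction energy is 6.8 kcal/mol in size, the median change of a difference 0.6 kcal/mol; eight in ten differences change by 1.6 kcal/mol or less; a lower member is named in the gas phase in 87 pairs; in the conductor-like model of acetonitrile that member stays lower in 79, gives way in none, and the call is too close in 8; this pair was itself counted.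

For a pair of the class that was not counted, estimate the difference in the conductor-like model of acetonitrile by the one in the gas phase; eight times out of ten the two lie within 1.6 kcal/mol; the lower member stays the lower in 79 of 87 pairs that can be ranked; for a single reaction energy the median shift is 6.8 kcal/mol, two times the difference's 0.6 kcal/mol or more; the accuracy of the continuum model is not what these counts test.

This pair's own difference changes by 0.3 kcal/mol between the two settings, within the rule's 1.6 kcal/mol; and the difluoromethyl member keeps the lower reaction energy from the gas phase to the conductor-like model of acetonitrile.

How often such an estimate holds was counted on some computed cases of the class; for further cases it may hold less often.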